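`Br[C:6]#[N+:7][O-:2].C[Si](C)(C)[C:5](C)=[CH2:8]>>C[Si](C)(C)[C@@:5]1(C)[O:2][N:7]=[C:6](Br)[CH2:8]1`

`Br[C:6]#[N+:7][O-:2].CN(C)C(=O)[C:5](C)=[CH2:8]>>CN(C)C(=O)[C@@:5]1(C)[O:2][N:7]=[C:6](Br)[CH2:8]1`

Read from left to right, both reactions drawn here are of one class: each is a 1,3-dipolar cycloaddition of a nitrile oxide to an alkene.

The same nitrile oxide enters both reactions: O2 carries the formal negative charge, N7 the formal positive charge, and C6, triple-bonded to N7, bears a bromine atom. Its partner in each case is an alkene with a methylene end, C8, double-bonded to C5, and C5 also bears a methyl group. In both reactions two bonds form: C6-C8 joins the nitrile oxide carbon to the methylene end, and O2-C5 joins the oxygen to the substituted alkene carbon. No bond breaks outright as drawn. C8-C5 drops to a single bond, and C6-N7, triple in the nitrile oxide, is drawn as a double bond in the product. The one group that differs sits on C5, itself an end of the new O2-C5 bond. In the trimethylsilyl member it is a trimethylsilyl group, attached through silicon; in the dimethylcarbamoyl member it is a dimethylcarbamoyl group, attached through its carbonyl carbon. Each product is an isoxazoline, a ring of five atoms running O2, N7, C6, C8, C5, with bromine on C6 and, on C5, the methyl group and the group that differs.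

No lower barrier is named where the two lie within 1.0 kcal/mol; both levels are asked on one set of geometries, optimised at B3LYP-D3(BJ)/def2-SVP; for either member a barrier is the height above the separated molecules; the barriers are told in electronic energy, in the gas phase.

At M06-2X/def2-TZVP, the trimethylsilyl member has a barrier of 9.7 kcal/mol and the dimethylcarbamoyl member one of 12.7 kcal/mol: the two lie 3.0 kcal/mol apart, and the trimethylsilyl member has the lower barrier.

At ωB97M-V/def2-TZVP the calculation gives 7.0 kcal/mol for the trimethylsilyl member and 10.4 kcal/mol for the dimethylcarbamoyl member; the gap is 3.4 kcal/mol, and the lower barrier is the trimethylsilyl member's.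

From M06-2X/def2-TZVP to ωB97M-V/def2-TZVP the trimethylsilyl member's barrier moves by -2.7 kcal/mol and the dimethylcarbamoyl member's by -2.3 kcal/mol; the gap, the dimethylcarbamoyl member's barrier less the trimethylsilyl member's, goes from +3.0 kcal/mol to +3.4 kcal/mol: a move of 0.4 kcal/mol.

For the 865 pairs counted in this class, which 961 reactions make up, a single barrier moves by a median of 3.1 kcal/mol, the gap of a pair by a median of 0.2 kcal/mol, signs left aside; eight of ten gaps keep within 0.6 kcal/mol; among the 479 pairs with a called gap at M06-2X/def2-TZVP the order is the same at ωB97M-V/def2-TZVP for 462, the other way round for none and too close to call for 17; this pair is one of those counted.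

Turning to a further pair of the class, carry the gap over from M06-2X/def2-TZVP to ωB97M-V/def2-TZVP unchanged and allow 0.6 kcal/mol, which covers eight cases of ten; against a gap's 0.2 kcal/mol, a barrier's own median move is 3.1 kcal/mol: twice as much or more; the 0.6 kcal/mol comes from the spread of the gaps' moves and holds nothing of the error of either level.

Worked on this pair: a move of 0.4 kcal/mol, within the 0.6 kcal/mol that eight of ten keep; and the order stands: the lower barrier is the trimethylsilyl member's at M06-2X/def2-TZVP and at ωB97M-V/def2-TZVP.

How often such an estimate holds was counted on some computed cases of the class; for further cases it may hold less often.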